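`C[N:4]1C(=O)[C:6](O)=[CH:1][C:9]1=O`

Two sigma bonds change places in this step: N4-C6 forms and N4-C9 breaks. The reactant `C[N:4]1C(=O)[C:6](O)=[CH:1][C:9]1=O` is a five-membered cyclic imide in which N4 carries a methyl group and is bonded to two carbonyl carbons, one of them C9. C9 is joined to C1, and C1 is joined by a double bond to C6, the carbon that bears the hydroxyl group. In the product `C[N:4]1C(=O)[C:6]1(O)[CH:1]=[C:9]=O` N4 has left C9 and is attached to C6, so a three-membered ring of N4, C6 and the untouched carbonyl carbon is drawn. As drawn, C6-C1 drops to a single bond, and C9-C1 rises to a double bond. C9 keeps its oxygen and ends as the central carbon of a ketene unit that hangs from C6 through C1. N4 thus migrates from one end of the chain C9, C1, C6 to the other end. At the saddle point the reacting atoms N4, C9, C1 and C6 form a ring of four atoms.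

The saddle point and the minima on both sides of it were optimised at B3LYP-D3(BJ)/def2-SVP; every other level is a single point on those geometries. How high is the barrier for such a migration, and what does it become when the energy is evaluated at another level? What does the reaction energy come to at each level? A convention is needed before any energy is named: barriers are counted from the minimum at the reactant end of the path; unless something else is named they are given in electronic energy, in the gas phase, at B3LYP-D3(BJ)/def2-SVP.

The shifts are taken in turn. Without the D3(BJ) term, set against B3LYP-D3(BJ)/def2-SVP, B3LYP/def2-SVP//B3LYP-D3(BJ)/def2-SVP lowers the barrier, counted from the minimum at the reactant end of the path, by 1.3 kcal/mol, both in electronic energy in the gas phase. For the other level, set against B3LYP-D3(BJ)/def2-SVP, ωB97M-V/def2-TZVP//B3LYP-D3(BJ)/def2-SVP lowers the barrier, counted from the minimum at the reactant end of the path, by 1.8 kcal/mol, both in electronic energy in the gas phase.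

The barriers themselves stand in the same order of levels: the barrier in electronic energy above the minimum at the reactant end of the path in the gas phase, always with the saddle point and the minima on both sides as optimised at B3LYP-D3(BJ)/def2-SVP, comes to 77.1 kcal/mol at B3LYP-D3(BJ)/def2-SVP, 75.8 kcal/mol at B3LYP/def2-SVP and 75.2 kcal/mol at ωB97M-V/def2-TZVP.

The reaction energies complete the account. The geometry's own level yields a reaction energy in electronic energy between the minima at the two ends of the path at B3LYP-D3(BJ)/def2-SVP in the gas phase that comes to 71.6 kcal/mol. The single points without the D3(BJ) term give a reaction energy in electronic energy between the minima at the two ends of the path at B3LYP/def2-SVP//B3LYP-D3(BJ)/def2-SVP in the gas phase that comes to 70.4 kcal/mol. The remaining single points give a reaction energy in electronic energy between the minima at the two ends of the path at ωB97M-V/def2-TZVP//B3LYP-D3(BJ)/def2-SVP in the gas phase that comes to 69.2 kcal/mol.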